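`C[Si:4](C)(C)[CH2:6][C:2](c1cccc(C#N)c1)=[O:8]`

One bond has to be made, Si4-O8, and one has to be broken, Si4-C6, in `C[Si:4](C)(C)[CH2:6][C:2](c1cccc(C#N)c1)=[O:8]>>C[Si:4](C)(C)[O:8][C:2](c1cccc(C#N)c1)=[CH2:6]`. As drawn, from left to right, this step is a 1,3-shift of a silyl group from carbon to oxygen. The reactant, `C[Si:4](C)(C)[CH2:6][C:2](=[O:8])c1cccc(C#N)c1`, is a ketone that carries a trimethylsilyl group on the carbon next to its carbonyl carbon. The reacting atoms form the chain Si4, C6, C2, O8. In this chain C2 is the carbonyl carbon, double-bonded to O8 and single-bonded to the methylene carbon C6. Si4 stands at one end of the three-atom unit C6, C2, O8, and the shift carries it to the other end of that unit. In the reactant Si4 has four carbon neighbours: three methyl carbons and C6. In the product, `[CH2:6]=[C:2]([O:8][Si:4](C)(C)C)c1cccc(C#N)c1`, a silyl enol ether, Si4 has the same three methyl carbons and O8 as its neighbours. O8 thus ends up between Si4 and C2. The two bonds of the carbon, carbon and oxygen unit change along with this exchange at silicon: C6-C2 rises to a double bond, and C2-O8 drops to a single bond. C6 carries two hydrogens on both sides of the arrow and ends as a terminal methylene group. C2 has the same three neighbours on both sides: O8, C6 and a carbon of a benzene ring. That ring bears a cyano group meta to the position that holds C2, and it is the one substituent on the ring. The cyano group is thus two ring bonds away from the ring carbon attached to C2. Reactant and product are neutral isomers, and neither is drawn with a formal charge. The three methyl groups on silicon, the benzene ring and the cyano group appear unchanged on both sides of the arrow.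

Energies are electronic, at B3LYP-D3(BJ)/def2-SVP in the gas phase, counted from the minimum at the reactant end of the path; how far a bond has come means the share made of its change in Wiberg bond order between the path's two ends. The step has a barrier of 34.3 kcal/mol and a reaction energy of -6.9 kcal/mol. At the saddle point Si4-O8 measures 2.00 Å (bond order 0.39) and Si4-C6 measures 2.30 Å (bond order 0.35). There the two forming and breaking bonds have come 54% of their way on the mean; in its class, 56 steps computed alike, the median is 54% and eight of ten lie between 52% and 55%: this step lies at that median. Cut in two at their median reaction energy, -7.7 kcal/mol, these steps stand so: the more downhill half has its saddle points at a median of 54%, the other half at 54%: within a point of each other: in this class the two halves do not part; this step is of the less downhill half. The 116 classes computed alike, cut in three by their median reaction energies: in the most downhill third (-107.7 kcal/mol to -31.9 kcal/mol) the classes' saddle points lie at a median of 27%, in the middle third at 40%, in the third at the uphill end (-6.0 kcal/mol to +37.8 kcal/mol) at 51%; this step's class, at -7.7 kcal/mol, is of the middle third; for related steps textbooks know this direction, the more downhill the earlier the saddle point, as the Hammond postulate. On a next step of this step's class allow for 2 points to either side of the class's median: eight of ten or more of its steps lie within that.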